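`O[C:1]1=[CH:7][CH:8]=[N:9]C1`

Let us start with the smallest ring that the reaction makes. The forming bond closes a ring of three atoms at the transition state, and C1 and N9 are two of its corners; the other is the methylene carbon, which is only a spectator. Keep that triangle in mind while you look at the structures.

The starting material is `OC1=CC=NC1`, and with labels it reads `O[C:1]1=[CH:7][CH:8]=[N:9]C1`. You see a five-membered ring. C1 carries the hydroxyl group and is drawn with a double bond to C7. C7 is joined to C8 by a single bond, and C8 is drawn with a double bond to N9. A methylene carbon links N9 back to C1. The product is `OC12C=CN1C2`, with labels `O[C:1]12C[N:9]1[CH:8]=[CH:7]2`. What is new in it? One bond, C1-N9, forms. It runs across the old ring, so the product is bicyclic, and C1, N9 and the methylene carbon now make up a three-membered ring. The other changes can be read from the drawings as well. C1-C7 drops to a single bond. C8-C7 rises to a double bond. C8-N9 drops to a single bond.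

That leaves you with questions the drawings cannot answer. How long is the new bond at each end of the stretch in which the bonds change? Where on that stretch does the transition state lie? How high is the barrier? We will walk the path from the reactant end to the product end and take them as they come.

Two conventions come before any number. For the energies, energies are given in electronic energy at B3LYP-D3(BJ)/def2-SVP in the gas phase, unless something else is named, and a barrier is counted from the minimum at the reactant end of the path. For the bonding, charges are IAO charges and bond orders are Wiberg bond orders in the IAO basis.

Now go to the reactant end of the stretch and look across the ring, from the carbon that carries the hydroxyl group to the nitrogen. How do these two atoms stand there? In the calculation, 1% into the stretch of the path in which the bonds change, the electronic energy at B3LYP-D3(BJ)/def2-SVP in the gas phase stands at 60.6 kcal/mol above the minimum at the reactant end of the path; C1-N9 is 2.10 Å long (bond order 0.16).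

Keep your eye on that same pair of atoms and ask where the top of the path is. According to the computed path, the transition state lies at 40% of the stretch of the path in which the bonds change. How is that position to be classed? Judged by how far the bond changes have come, the transition state is central. Does the path pause anywhere on the way, in a separate phase of its own? The path has a single stage.

And how high is that top? The path's own answer is a barrier in electronic energy above the minimum at the reactant end of the path at B3LYP-D3(BJ)/def2-SVP in the gas phase that comes to 70.7 kcal/mol. A second treatment on the same geometries yields a barrier in electronic energy above the minimum at the reactant end of the path at ωB97M-V/def2-TZVP//B3LYP-D3(BJ)/def2-SVP in the gas phase that comes to 69.0 kcal/mol.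

One more marker for the new bond is worth having in your notes: C1-N9 reaches half of its change at 38% of the stretch of the path in which the bonds change.

Finally, go to the product end of the stretch and look once more at the side of the triangle that was missing in the starting material. There, 99% into the stretch of the path in which the bonds change, the electronic energy at B3LYP-D3(BJ)/def2-SVP in the gas phase stands at 61.3 kcal/mol above the minimum at the reactant end of the path; C1-N9 is 1.56 Å long (bond order 0.84).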